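`O=C[C:9]([CH:5]=[CH2:7])=[CH2:4].Brc1ccc(C[CH:8]=[O:6])cc1`

Notes to self: what "the barrier" means for this step. C9 carries a formyl group and is bonded to both C4 and C5, and C4 and C7 are the methylene ends of the four-carbon chain. In the other molecule, C8 is an aldehyde carbon double-bonded to O6, and it also bears a methylene group linked to a benzene ring with a bromine on it. As drawn: `O=C[C:9]([CH:5]=[CH2:7])=[CH2:4].Brc1ccc(C[CH:8]=[O:6])cc1>>O=C[C:9]1=[CH:5][CH2:7][O:6][C@@H:8](Cc2ccc(Br)cc2)[CH2:4]1`. The step drawn here, read from left to right, is a hetero-Diels-Alder reaction of a diene with a heterodienophile. Two bonds form, C4-C8 and C7-O6. C9-C5 rises to a double bond, while C4-C9, C5-C7 and C8-O6 each drop to a single bond. The product has a six-membered ring containing one oxygen.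

The forecaster reasoned that the formyl group on C9 would withdraw density from the diene, and it judged that the wrong direction for a carbonyl partner electron-poor at carbon. The forecaster thought the plain aldehyde unactivated and expected a barrier clearly above those of activated all-carbon partners. For the overall energy, the forecaster reasoned that two pi bonds would be traded for two single bonds. It argued that the lost carbon-oxygen pi bond should be strong, so the net gain should be smaller than for an all-carbon ring closure. It expected the conjugation of the ring double bond with the formyl group to help somewhat.

For all that follows, unless something else is named, barriers are counted from the separated molecules and given in electronic energy, in the gas phase, at ωB97M-V/def2-TZVP//B3LYP-D3(BJ)/def2-SVP. The calculation arrives at a 21.6 kcal/mol barrier at ωB97M-V/def2-TZVP//B3LYP-D3(BJ)/def2-SVP in the gas phase, in electronic energy, above the separated molecules. On the height of the barrier, the blind forecast of 27.0 kcal/mol for the barrier in electronic energy above the separated molecules at ωB97M-V/def2-TZVP//B3LYP-D3(BJ)/def2-SVP in the gas phase came out 5.4 kcal/mol too high.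

Where does the count start? The other zero is the complex that the two partners form, and this step has a 27.1 kcal/mol barrier at ωB97M-V/def2-TZVP//B3LYP-D3(BJ)/def2-SVP in the gas phase, in electronic energy, above the complex of the two partners. The distance between the two zeros comes next. Counted from the complex of the two partners the barrier in electronic energy at B3LYP-D3(BJ)/def2-SVP in the gas phase is 7.1 kcal/mol higher than counted from the separated molecules. The depth of the complex is no sharp number here: in a double-zeta basis close partners borrow each other's basis functions, and that lowers both the complex and the transition state by a few kcal/mol against the separated molecules.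

Next, hold the geometries fixed and change only the method. With the saddle point and the minima on both sides kept as optimised at B3LYP-D3(BJ)/def2-SVP, the barrier in electronic energy above the separated molecules in the gas phase comes to 14.7 kcal/mol at B3LYP-D3(BJ)/def2-SVP, 26.2 kcal/mol at B3LYP/6-31G(d), 19.0 kcal/mol at B3LYP-D3(BJ)/def2-TZVP, 13.0 kcal/mol at PBE0-D3(BJ)/def2-SVP and 21.6 kcal/mol at ωB97M-V/def2-TZVP. Going through these one at a time, set against B3LYP-D3(BJ)/def2-SVP, B3LYP/6-31G(d)//B3LYP-D3(BJ)/def2-SVP raises the barrier, counted from the separated molecules, by 11.5 kcal/mol; both barriers are in electronic energy in the gas phase. The next entry: set against B3LYP-D3(BJ)/def2-SVP, B3LYP-D3(BJ)/def2-TZVP//B3LYP-D3(BJ)/def2-SVP raises the barrier, counted from the separated molecules, by 4.3 kcal/mol; both barriers are in electronic energy in the gas phase. And the last one: set against B3LYP-D3(BJ)/def2-SVP, PBE0-D3(BJ)/def2-SVP//B3LYP-D3(BJ)/def2-SVP lowers the barrier, counted from the separated molecules, by 1.7 kcal/mol; both barriers are in electronic energy in the gas phase.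

Continuum media come at the end of the list. For the first pair, going from the gas phase to a conductor-like polarizable continuum model of toluene at B3LYP-D3(BJ)/def2-SVP, in electronic energy, raises the barrier, counted from the separated molecules, by 1.7 kcal/mol, and going from the gas phase to the SMD (solvation model based on density) continuum model of toluene at B3LYP-D3(BJ)/def2-SVP, in electronic energy, raises the barrier, counted from the separated molecules, by 1.4 kcal/mol. For the second pair, going from the gas phase to a conductor-like polarizable continuum model of acetonitrile at B3LYP-D3(BJ)/def2-SVP, in electronic energy, raises the barrier, counted from the separated molecules, by 3.4 kcal/mol, and going from the gas phase to the SMD (solvation model based on density) continuum model of acetonitrile at B3LYP-D3(BJ)/def2-SVP, in electronic energy, raises the barrier, counted from the separated molecules, by 2.7 kcal/mol.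

Now where the step leads. The step has a -25.2 kcal/mol reaction energy at ωB97M-V/def2-TZVP//B3LYP-D3(BJ)/def2-SVP in the gas phase, in electronic energy, between the minima at the two ends of the path. It also has a -24.2 kcal/mol reaction energy at B3LYP-D3(BJ)/def2-SVP in the gas phase, in electronic energy, between the minima at the two ends of the path. It has a -33.4 kcal/mol reaction energy at ωB97M-V/def2-TZVP//B3LYP-D3(BJ)/def2-SVP in the gas phase, in electronic energy, between the separate, relaxed molecules of the two sides. The blind forecast of -17.0 kcal/mol for the reaction energy in electronic energy between the separate, relaxed molecules of the two sides at ωB97M-V/def2-TZVP//B3LYP-D3(BJ)/def2-SVP in the gas phase came out 16.4 kcal/mol too high.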